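`Fc1cc(F)cc([C:7]#[N+:9][CH2-:1])c1.c1coc([C:2]#[N:5])n1`

What does exchanging one ring on C2 for another do to the barrier of this ring closure? The oxazol-2-yl member runs as `Fc1cc(F)cc([C:7]#[N+:9][CH2-:1])c1.c1coc([C:2]#[N:5])n1>>Fc1cc(F)cc([C:7]2=[N:9][CH2:1][N:5]=[C:2]2c2ncco2)c1`. Its reactants are `[CH2-:1][N+:9]#[C:7]c1cc(F)cc(F)c1` and `[N:5]#[C:2]c1ncco1`. The 3,5-difluorophenyl member keeps `[CH2-:1][N+:9]#[C:7]c1cc(F)cc(F)c1` and takes `[N:5]#[C:2]c1cc(F)cc(F)c1` as its other reactant, giving `Fc1cc(F)cc([C:7]2=[N:9][CH2:1][N:5]=[C:2]2c2cc(F)cc(F)c2)c1`. In both members C7-C2 forms and C1-N5 forms in the same step. The product holds a five-membered ring with two nitrogen atoms. The varied group stands on C2, an atom that gains a bond. N5, attached to C2 in the cyano group, gains a bond as well, while C1 and C7 belong to the reactant that both members share.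

How high is the barrier in each member? At the transition state, how long is the new bond at the changed atom, and how long is the one that starts from its neighbour? Where does each reaction end?

Energies come first: the level is ωB97M-V/def2-TZVP//B3LYP-D3(BJ)/def2-SVP in the gas phase, the energies are given in electronic energy and a barrier is counted from the separated molecules, unless something else is named. The exchange on C2 shows up in the barrier: from the 3,5-difluorophenyl member to the oxazol-2-yl member the barrier in electronic energy above the separated molecules at ωB97M-V/def2-TZVP//B3LYP-D3(BJ)/def2-SVP in the gas phase goes down by 2.1 kcal/mol, from 5.8 kcal/mol to 3.7 kcal/mol.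

Attention now turns to the two transition states, described by distances and bond orders. Here bond orders are Wiberg bond orders in the IAO basis, at B3LYP-D3(BJ)/def2-SVP. The bond at the atom carrying the group is C7-C2. The 3,5-difluorophenyl member shows C7-C2 at 2.25 Å and C1-N5 at 2.36 Å at the transition state of the 3,5-difluorophenyl member, and the oxazol-2-yl member shows C7-C2 at 2.23 Å and C1-N5 at 2.40 Å at the transition state of the oxazol-2-yl member. The two members are about the same in the C7-C2 distance, the mean share of their change in bond order that the two forming bonds have made and the synchronicity, all at the transition state. Then comes C1-N5, whose nitrogen is attached to C2: C1-N5 at the transition state of the 3,5-difluorophenyl member, 2.36 Å, is shorter than that bond at the transition state of the oxazol-2-yl member, 2.40 Å. Within the 3,5-difluorophenyl member the two forming bonds can be set against each other: at the transition state of the 3,5-difluorophenyl member, C7-C2 and C1-N5 are about equally far along. On the path as a whole, the transition state is early in both members.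

At the product end of the step, the reaction energy in electronic energy between the separate, relaxed molecules of the two sides at ωB97M-V/def2-TZVP//B3LYP-D3(BJ)/def2-SVP in the gas phase for the 3,5-difluorophenyl member, -65.8 kcal/mol, is higher than that for the oxazol-2-yl member, -68.4 kcal/mol. One further pair of barriers can stand beside the first: the barrier in electronic energy above the separated molecules at B3LYP-D3(BJ)/def2-SVP in the gas phase for the 3,5-difluorophenyl member, 2.9 kcal/mol, is higher than that for the oxazol-2-yl member, 1.4 kcal/mol.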